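Student: In `CC(=O)N(C)[C:3]1=[CH:6][C:5](=O)[C:9]1(C)C>>CC(=O)N(C)[C:3]([CH:6]=[C:5]=O)=[C:9](C)C`, which bonds have to be made and broken, and between which atoms?

Tutor: C5-C9 is the one bond that breaks, and no bond forms between atoms that were apart. As drawn, from left to right, this step is an electrocyclic ring opening of a cyclobutenone to a vinylketene. The reactant is a four-membered ring of C3, C6, C5 and C9, with a double bond between C3 and C6. C5 carries the carbonyl oxygen. C9 carries two methyl groups. C3 carries a nitrogen that bears a methyl group and an acetyl group, and C6 carries one hydrogen. The product is an open chain running from C9 through C3 and C6 to C5. C5-C6 rises to a double bond, and C5 stands as the central carbon of the ketene, with a double bond on each side. C6-C3 drops to a single bond. C3-C9 rises to a double bond, and C3 has C9, C6 and the nitrogen as its three partners. The barriers told here are electronic energies, all at B3LYP-D3(BJ)/def2-SVP; nothing was optimised in a solvent model: the gas-phase geometries are kept, and the energy in such a model is computed on them as they are; each barrier stands above the reactant at its lowest located minimum. For this step a barrier of 26.6 kcal/mol in the gas phase stands beside one of 30.2 kcal/mol in a conductor-like polarizable continuum model of acetonitrile, and the shift is +3.6 kcal/mol. Among the steps counted for the class, 919 in all, the median shift of the barrier is +1.4 kcal/mol; eight of ten lie between +0.4 kcal/mol and +2.1 kcal/mol; this step, itself counted, lies above that span. Where a further step of this class comes in, its barrier in the gas phase plus 1.4 kcal/mol stands for the one in the conductor-like model of acetonitrile, in most cases within 1.0 kcal/mol (so far does the span reach from its median); the margin takes up the spread of the shift: how near a continuum model comes to a real solvent is another matter; at 1.0 kcal/mol the margin is over half of the median's 1.4 kcal/mol: the rule says which way the barrier shifts rather than how far. For the step at hand, 26.6 kcal/mol plus 1.4 kcal/mol gives 28.0 kcal/mol; the barrier computed in the conductor-like model of acetonitrile is 30.2 kcal/mol, a distance of 2.2 kcal/mol, outside the margin; the barrier in the gas phase, left as it is, lies 3.6 kcal/mol from the value computed in the conductor-like model of acetonitrile.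

How often such an estimate holds was counted on some computed cases of the class; for further cases it may hold less often.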